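`C[C:8](C)(C[C:2](=O)[OH:6])[CH:4]=O`

Four bonds carry this step. C8-C2 forms and C4-O6 forms, while C8-C4 breaks and C2-O6 breaks. In the reactant `C[C:8](C)(C[C:2](=O)[OH:6])[CH:4]=O`, the quaternary carbon C8 holds two methyl groups, the aldehyde carbon C4 and a methylene group, and that methylene group leads on to the carboxyl carbon C2, which bears the hydroxyl oxygen O6. The exchange hands the hydroxyl group from C2 to C4 and gives C8 a bond to C2 in place of its bond to C4. C8 and C2 are already linked through the methylene carbon, so the new bond closes a three-membered ring of carbon atoms, the ketone `C[C:8]1(C)C[C:2]1=O`. The aldehyde carbon leaves with the hydroxyl group as the acid `O=[CH:4][OH:6]`. At the saddle point the reacting atoms C8, C2, O6 and C4 form a ring of four atoms.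

The saddle point and the minima on both sides of it were optimised at B3LYP-D3(BJ)/def2-SVP in the gas phase, and every other level treated below is a single point on those geometries. Two questions are open for a reader who meets this step with a barrier quoted at some level. How high is the barrier for exchanging two pairs of bonds within such a ring? And how far does the number differ among the levels applied to this one saddle point?

A convention comes before any number: energies are given in electronic energy at B3LYP-D3(BJ)/def2-SVP in the gas phase, unless something else is named, and a barrier is counted from the minimum at the reactant end of the path. For the barrier itself, on the geometries optimised at B3LYP-D3(BJ)/def2-SVP, the saddle point's and those of the minima on both sides, the barrier in electronic energy above the minimum at the reactant end of the path in the gas phase comes to 91.9 kcal/mol at B3LYP-D3(BJ)/def2-SVP, 92.4 kcal/mol at B3LYP/def2-SVP, 94.5 kcal/mol at M06-2X/def2-TZVP and 94.9 kcal/mol at ωB97M-V/def2-TZVP.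

The reaction energies form a separate matter, counted between the two end minima of the path. The geometry's own level yields a reaction energy in electronic energy between the minima at the two ends of the path at B3LYP-D3(BJ)/def2-SVP in the gas phase that comes to 36.3 kcal/mol. The same functional with its dispersion term left out has a reaction energy in electronic energy between the minima at the two ends of the path at B3LYP/def2-SVP//B3LYP-D3(BJ)/def2-SVP in the gas phase that comes to 34.3 kcal/mol. Next in the series stands a reaction energy in electronic energy between the minima at the two ends of the path at M06-2X/def2-TZVP//B3LYP-D3(BJ)/def2-SVP in the gas phase that comes to 37.4 kcal/mol. The fourth entry is a reaction energy in electronic energy between the minima at the two ends of the path at ωB97M-V/def2-TZVP//B3LYP-D3(BJ)/def2-SVP in the gas phase that comes to 38.3 kcal/mol.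

What remains is the distance of each single-point barrier from that of the geometry's own level, taken in the same order of levels. What is shown concerns these levels and this saddle point, and nothing beyond them. To begin, set against B3LYP-D3(BJ)/def2-SVP, B3LYP/def2-SVP//B3LYP-D3(BJ)/def2-SVP moves the barrier, counted from the minimum at the reactant end of the path, by 0.5 kcal/mol, which counts as about the same, both in electronic energy in the gas phase. Then, set against B3LYP-D3(BJ)/def2-SVP, M06-2X/def2-TZVP//B3LYP-D3(BJ)/def2-SVP raises the barrier, counted from the minimum at the reactant end of the path, by 2.6 kcal/mol, both in electronic energy in the gas phase. Finally, set against B3LYP-D3(BJ)/def2-SVP, ωB97M-V/def2-TZVP//B3LYP-D3(BJ)/def2-SVP raises the barrier, counted from the minimum at the reactant end of the path, by 3.0 kcal/mol, both in electronic energy in the gas phase.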